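How far does the barrier of this step depend on the kind of calculation behind it, and what do I allow for on a next step of its kind?

Let us take it slowly, beginning with the drawing: `O=[C:2]=[CH:4]Cl.CC(C)[C:5](C)=[C:8]=O>>CC(C)[C@@:5]1(C)[C:2](=O)[C@@H:4](Cl)[C:8]1=O`. The step drawn here, read from left to right, is a [2+2] cycloaddition of two ketenes to a cyclobutane-1,3-dione.

Look at what sits on the reacting atoms. In `O=[C:2]=[CH:4]Cl`, C2 is the central carbon of the ketene: it carries the oxygen and has a double bond to C4. C4 is the end carbon, and it bears one hydrogen and one chlorine atom. In `C[C:5](=[C:8]=O)C(C)C`, C8 is the central carbon, again carrying an oxygen, and it has a double bond to C5. C5 is the end carbon here, and it bears a methyl group and an isopropyl group, with no hydrogen on C5 itself.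

Now pair the atoms. Each end carbon is joined to the central carbon of the other molecule. C4-C8 forms as a new bond, and C2-C5 forms as a new bond. Two bonds form, and none breaks. C4-C2 drops to a single bond, and C5-C8 drops to a single bond. Each carbon-oxygen double bond stands in the drawing on both sides of the arrow.

The product `CC(C)[C@:5]1(C)[C:8](=O)[C@H:4](Cl)[C:2]1=O` has a new four-membered ring of carbon atoms, with its two carbonyl carbons opposite each other. C4 is now a stereocentre drawn with hydrogen and chlorine, and C5 is one drawn with methyl and isopropyl, each bonded to C2 and C8.

Counted from the separated molecules: electronic energies, gas phase, geometries from B3LYP-D3(BJ)/def2-SVP throughout.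

Between B3LYP/def2-SVP and B3LYP-D3(BJ)/def2-SVP this step's barrier moves by -6.4 kcal/mol: from 23.9 kcal/mol to 17.5 kcal/mol.

Its class, 99 steps computed alike, has a median of -6.1 kcal/mol for that change, with eight of ten from -8.0 kcal/mol to -4.8 kcal/mol: this step lies inside that span.

In eight of ten or more of these steps the class's median, added to the barrier at B3LYP/def2-SVP, gave the barrier at B3LYP-D3(BJ)/def2-SVP to within 1.9 kcal/mol: on a next step of the class computed alike allow for that much.

On this step itself 23.9 kcal/mol with the median added gives 17.8 kcal/mol, 0.3 kcal/mol from the 17.5 kcal/mol at B3LYP-D3(BJ)/def2-SVP: within that allowance; without the median added the miss is 6.4 kcal/mol; this step is one of the 99 steps counted.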